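`CO[CH:7]=[C:3]=O.C[C:1](F)=[C:8]=O`

Take a look at the reacting atoms. One partner carries a methoxy group and a hydrogen on C7, and C7 is double-bonded to C3, the carbon that bears the ketene oxygen. The other partner carries a methyl group and a fluorine on C1, and C1 is double-bonded to C8, which bears its own oxygen. Here is the change as drawn: `CO[CH:7]=[C:3]=O.C[C:1](F)=[C:8]=O>>CO[C@@H:7]1[C:3](=O)[C@:1](C)(F)[C:8]1=O`. As drawn, from left to right, this step is a [2+2] cycloaddition of two ketenes to a cyclobutane-1,3-dione. What must happen to the bonds? C7-C8 forms and C3-C1 forms, while C7-C3 drops to a single bond and C1-C8 drops to a single bond. The product as drawn holds a four-membered ring.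

This step passes through one saddle point, so how many barriers can it have? Which kind of energy do you quote, and where do you begin the count? Let us start with a convention: the level is ωB97M-V/def2-TZVP//B3LYP-D3(BJ)/def2-SVP in the gas phase and the energies are given in electronic energy, unless something else is named; a barrier is counted from the separated molecules. On that footing, the step has a barrier in electronic energy above the separated molecules at ωB97M-V/def2-TZVP//B3LYP-D3(BJ)/def2-SVP in the gas phase that comes to 5.2 kcal/mol.

Now walk through the kinds of energy. With zero-point energy included, you meet a barrier in electronic energy with zero-point energy above the separated molecules at ωB97M-V/def2-TZVP//B3LYP-D3(BJ)/def2-SVP in the gas phase that comes to 6.2 kcal/mol. What about enthalpy? The enthalpy of activation is the difference in enthalpy between the transition state and the starting point of the count. For this step the calculation gives a barrier in enthalpy above the separated molecules at ωB97M-V/def2-TZVP//B3LYP-D3(BJ)/def2-SVP in the gas phase that comes to 5.7 kcal/mol. The next stop is free energy, where you find a barrier in free energy (harmonic, 1 atm) above the separated molecules at ωB97M-V/def2-TZVP//B3LYP-D3(BJ)/def2-SVP in the gas phase that comes to 18.6 kcal/mol. Treat the low modes in another way, and the value on the page is a barrier in free energy (low modes after Grimme, 1 atm) above the separated molecules at ωB97M-V/def2-TZVP//B3LYP-D3(BJ)/def2-SVP in the gas phase that comes to 19.2 kcal/mol. What does the standard state do? With the harmonic treatment, it leaves you with a barrier in free energy (harmonic, 1 M) above the separated molecules at ωB97M-V/def2-TZVP//B3LYP-D3(BJ)/def2-SVP in the gas phase that comes to 16.7 kcal/mol. With the low modes treated the other way, you have a barrier in free energy (low modes after Grimme, 1 M) above the separated molecules at ωB97M-V/def2-TZVP//B3LYP-D3(BJ)/def2-SVP in the gas phase that comes to 17.3 kcal/mol.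

Now move the zero to the complex of the two partners. The same saddle point then carries a barrier in electronic energy above the complex of the two partners at ωB97M-V/def2-TZVP//B3LYP-D3(BJ)/def2-SVP in the gas phase that comes to 8.9 kcal/mol. From that complex, the free energy gives a barrier in free energy (harmonic, 1 atm) above the complex of the two partners at ωB97M-V/def2-TZVP//B3LYP-D3(BJ)/def2-SVP in the gas phase that comes to 11.8 kcal/mol. How far apart do the two zeros lie? Counted from the complex of the two partners the barrier in electronic energy at B3LYP-D3(BJ)/def2-SVP in the gas phase is 6.2 kcal/mol higher than counted from the separated molecules. Keep basis-set superposition in mind: with a double-zeta basis, partners that sit close use each other's basis functions, so the complex and the saddle point both come out a few kcal/mol too low relative to the separated molecules.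

Where does the step lead? The path has a reaction energy in electronic energy between the minima at the two ends of the path at B3LYP-D3(BJ)/def2-SVP in the gas phase that comes to -34.6 kcal/mol. The step also shows a reaction energy in electronic energy between the minima at the two ends of the path at ωB97M-V/def2-TZVP//B3LYP-D3(BJ)/def2-SVP in the gas phase that comes to -38.7 kcal/mol.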